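`Cl[C:9]([CH:1]=[C:10]=[O:7])=[O:6].Cl[C:8]#[CH:3]`

O6-C3 and C10-C8 are the two bonds to be made in `Cl[C:9]([CH:1]=[C:10]=[O:7])=[O:6].Cl[C:8]#[CH:3]>>Cl[c:9]1[cH:1][c:10](=[O:7])[c:8](Cl)[cH:3][o:6]1`, and no bond between the labelled atoms is broken outright.

The step drawn here, read from left to right, is a [4+2] cycloaddition of an alpha-oxoketene with an alkyne to a 4H-pyran-4-one.

What are the two molecules? The oxoketene is a chain of three carbons. C1 carries one hydrogen and stands between two carbons: C10, the ketene carbon, with double bonds to C1 and to O7, and C9, which holds a chlorine atom and a double bond to O6. The alkyne has two carbons joined by a triple bond: C3 carries hydrogen and C8 carries chlorine.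

Which atoms take part? In the oxoketene, O6, C9, C1 and C10 make a run of four bonded atoms, with O6 and C10 as its ends. In the alkyne, C3 and C8 are the two atoms that meet those ends. O6 pairs with C3, the carbon with hydrogen, and C10 pairs with C8, the carbon with chlorine.

What changes inside these runs of atoms? O6-C9 drops to a single bond. C9-C1 rises to a double bond. C1-C10 drops to a single bond. C3-C8, a triple bond in the alkyne, is a double bond in the product. O7-C10 is drawn as a double bond on both sides of the arrow.

What is new in the product? It has a six-membered ring, closed by the two new bonds, with O6 as its one ring oxygen. C10 is a ring carbon carrying O7 and bonded to C8, which bears its chlorine. C3 bears its hydrogen and is bonded to O6, and C9 bears its chlorine beside O6.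

In this class two molecules meet at the saddle point; level, geometries and harmonic frequencies: B3LYP-D3(BJ)/def2-SVP; ideal gases, 298.15 K, 1 atm each; barriers count from the separated molecules. From electronic to Gibbs free energy a barrier adds three changes: zero-point energy, thermal enthalpy, and entropy times minus the temperature. This reaction's barrier: 20.8 kcal/mol in electronic energy, 32.1 kcal/mol in free energy; the correction is +11.3 kcal/mol. By itself the entropy term is +11.0 kcal/mol: two molecules that moved freely are one unit at the saddle point, and that motion is now vibration. 239 reactions of the class are counted: their median correction is +12.7 kcal/mol, and four of five run from +11.4 kcal/mol to +13.9 kcal/mol; here it lies under that range. What to try on a further reaction of the class: add 12.7 kcal/mol, allow a margin of 1.3 kcal/mol; at least four cases in five stayed inside that. For this reaction the sum is 33.5 kcal/mol, the computed barrier 32.1 kcal/mol: a gap of 1.4 kcal/mol, outside the margin.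

How often such an estimate holds was counted on some computed cases of the class; for further cases it may hold less often.

With the geometries unchanged, a better level, ωB97M-V/def2-TZVP, gives this step an electronic barrier of 28.5 kcal/mol.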